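Put two starting molecules side by side: `C[C:7](=O)[NH:10][C:13](O)=[O:5]` for the first reaction and `C[N:4]1[CH2:1][C:9](=[O:2])[CH2:3]1` for the second reaction. Take them one at a time, and for now read nothing but the drawings.

What is the starting molecule of the first reaction? It is an open chain. A methyl group sits on the carbonyl carbon C7; methyl, C7 and its oxygen are an acetyl group. C7 is bonded to the nitrogen N10, which carries one hydrogen. N10 is bonded in turn to C13, and C13 bears a hydroxyl group and the doubly bonded oxygen O5. You have an acetyl group and a carboxyl group on one and the same nitrogen.

Now the whole change: `C[C:7](=O)[NH:10][C:13](O)=[O:5]>>[H]/[N:10]=[C:13](\O)[O:5][C:7](C)=O`. Where does the acetyl group end up? On O5. The bond C7-O5 forms, and the bond N10-C7 breaks. The acetyl carbon has moved from nitrogen to oxygen. What happens to the atoms in between? N10-C13 rises to a double bond, and C13-O5 drops to a single bond. The hydrogen stays on N10 and the hydroxyl group stays on C13. What is there at the end that was not there at the start? A carbon-nitrogen double bond, and an acetoxy group on C13 where the carbonyl oxygen used to be. At the transition state the reacting atoms C7, N10, C13 and O5 form a ring of four atoms.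

Turn to the second reaction. Its starting molecule is a ring of four atoms as drawn: N4, C1, C9 and C3. N4 carries a methyl group. C1 and C3 are methylene groups, each bonded to N4 on one side and to C9 on the other. C9 is a carbonyl carbon with the doubly bonded oxygen O2.

Here is what becomes of it: `C[N:4]1[CH2:1][C:9](=[O:2])[CH2:3]1>>[O+:2]#[C-:9].C[N+:4]([CH2-:1])=[CH2:3]`. Which bonds go? C1-C9 breaks, and C9-C3 breaks. C9 leaves with O2 as carbon monoxide, drawn with a triple bond and a formal charge on each of its two atoms. What remains? A chain of C1, N4 and C3, with the methyl group still on N4. N4-C3 rises to a double bond. N4 is drawn with a positive formal charge and C1 with a negative one. At the transition state four of the five labelled atoms form a ring, and a bond that changes lies outside it.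

Where are the two alike, going by the drawings? Each starts from one neutral molecule that holds a nitrogen and a carbonyl group, and in each a bond to a carbonyl carbon breaks. Where are they unlike? In many places. The first reaction starts from a chain and ends with a chain; one bond forms and one breaks, and every atom is still in the same molecule at the end. The second reaction starts from a ring and opens it; two bonds break and none forms, and its products are drawn with formal charges that the starting ring does not have. The first reaction's molecule has hydrogens on nitrogen and on oxygen, the second reaction's has them on carbon alone. Among the things you can count off the drawings, the second reaction's one reactant molecule ends as two molecules, the first reaction's stays one; in neither is a hydrogen among the atoms whose bonds form or break.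

How high is each barrier, and what becomes of it on the way from electronic energy to free energy?

Each barrier is counted from the minimum at the reactant end of the path; all stand at ωB97M-V/def2-TZVP on geometries from B3LYP-D3(BJ)/def2-SVP in the gas phase. The frequencies at B3LYP-D3(BJ)/def2-SVP give the zero-point and thermal terms; the temperature is 298.15 K. The first reaction's barrier in kcal/mol: electronic energy 46.0; with zero-point energy 44.1; enthalpy 44.0; free energy (harmonic, 1 atm) 44.6; free energy (low modes after Grimme, 1 M) 44.5. The barrier of the second reaction, kind by kind, in kcal/mol: 41.2 (electronic energy), 39.4 (with zero-point energy), 39.9 (enthalpy), 38.7 (free energy, harmonic, 1 atm), 38.8 (free energy, low modes after Grimme, 1 M).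

Go through the kinds of energy in their order. What does the zero-point energy do? Adding zero-point energy moves the first reaction's barrier by -1.9 kcal/mol and the second's by -1.8 kcal/mol: about the same step in both. Now the thermal part. From enthalpy to free energy (harmonic, 1 atm) the first reaction's barrier shifts by +0.6 kcal/mol and the second reaction's by -1.2 kcal/mol; 1.8 kcal/mol lies between the two steps, and the higher one is the first reaction's. And the change of standard state? Moving the standard state from 1 atm to 1 M leaves both free-energy barriers as they are: in each reaction one species goes in and one saddle point comes out.

How does each zero-point step stand among other computed reactions of its own sort? Among the 5,363 computed reactions in which one molecule stays one the zero-point step has a median of -2.2 kcal/mol and its first and last tenth at -3.9 kcal/mol and -0.9 kcal/mol: the first reaction's, -1.9 kcal/mol, lies between these two tenths. Among the 1,588 computed reactions in which one molecule ends as more the zero-point step has a median of -4.2 kcal/mol and its first and last tenth at -6.1 kcal/mol and -2.3 kcal/mol: the second reaction's, -1.8 kcal/mol, lies above the last.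

What of the gap between the two reactions? Counted as the first reaction's barrier less the second's, the gap is +4.8 kcal/mol in electronic energy and +5.7 kcal/mol in free energy (low modes after Grimme, 1 M): it has moved by less than 1.0 kcal/mol. And what do other pairs of this sort show you? In 66 of 100 pairs of this kind the zero-point step is the lower for the reaction whose molecule ends as more; in this pair the two steps are about the same.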